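`C=[C:9](N=C=O)[N+:4]#[C-:3]`

C9 carries three things as drawn: a methylene end joined by a double bond, an isocyanate group bound through its nitrogen, and an isocyanide group bound through N4, with C3 as the terminal carbon of that group: `C=[C:9](N=C=O)[N+:4]#[C-:3]>>C=[C:9](N=C=O)[C:3]#[N:4]`. In this step, as in every member of its class, a carbon-carbon bond forms and a carbon-nitrogen bond breaks; the members are steps that start from one molecule, all from a public data set and recomputed here. The class takes in which changing bonds share an atom and leaves out all else in a structure; in size the members go up to 10 non-hydrogen atoms. The starting molecule is an open-chain alkene with both nitrogen groups on the one alkene carbon C9, and the other alkene carbon is the methylene end with its two hydrogens. C9 has no hydrogen. The isocyanide group is drawn with a positive formal charge on N4 and a negative formal charge on C3, and a triple bond joins these two atoms. C3 has no other neighbour, and N4 has C9 as its one other neighbour. The bond C9-N4 breaks and the new bond C9-C3 forms in the same step, which turns the two-atom unit end for end on C9. The product has a cyano group on C9, free of formal charges: N4 is its terminal nitrogen, and C3 now bears C9 and the triple bond to N4. Counted from the minimum at the reactant end of the path: electronic energies, gas phase, geometries from B3LYP-D3(BJ)/def2-SVP throughout. From M06-2X/def2-TZVP to ωB97M-V/def2-TZVP this step's barrier goes from 35.5 kcal/mol to 34.7 kcal/mol: by -0.8 kcal/mol. The 155 steps of its class computed alike show -0.4 kcal/mol in the median for that change, eight of ten between -1.3 kcal/mol and +1.2 kcal/mol: this step lies inside that span. The class's median move is small, -0.4 kcal/mol, so it is the allowance that counts; the barrier at ωB97M-V/def2-TZVP of a next step computed alike is estimated by its barrier at M06-2X/def2-TZVP with the class's median added, give or take 1.6 kcal/mol: eight of ten or more of the counted steps lay inside. Two distances for this step: 0.8 kcal/mol between its barriers at M06-2X/def2-TZVP and at ωB97M-V/def2-TZVP as they stand, 0.4 kcal/mol once the median is added (35.1 kcal/mol): the latter is within the allowance. This step is one of the 155 steps counted.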